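What could the forecaster see, and what not? It had the two drawn structures, the list of bonds that change, and the method; it had no number from the calculation. The reactant is `C/[CH:5]=[C:1](/O)[C:9](=O)[C:4](=O)O` and the product is `C[C@H:5]([C:4](=O)O)[C:1](O)=[C:9]=O`. Read side by side, the drawings say this: the carboxylic acid carbon C4 is bonded to the ketone carbon C9 in the reactant and to C5 in the product. C4-C5 forms and C4-C9 breaks. C1-C5 drops to a single bond, and C9-C1 rises to a double bond. The four reacting carbons make a ring of four atoms at the saddle point.

What did the forecaster make of that? The forecaster reasoned that a shift of this kind lacks good orbital overlap and should therefore cost a great deal of energy. It reasoned that donation from the hydroxyl group on C1 would give only some relief, and that the migrating carboxyl carbon could tolerate some cationic character in a bridged arrangement. The forecaster thought that the conjugation of the reactant would be destroyed in the product, so that the product should lie above the reactant. The forecaster inferred that the transition state should therefore look like the product. For the geometry, the forecaster pictured C4 bridging C5 and C9 with both partial bonds long. It expected the forming bond to be slightly the longer of the two, since the breaking one would begin as a full single bond and the forming one would have to reach a carbon that carries a hydrogen and a methyl group.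

What has to be known first is where C4 stands at the saddle point. The calculation gives C4-C5 at 2.05 Å and C4-C9 at 1.97 Å at the transition state. How much bonding do these distances carry? A word on definitions is needed here: the charges are IAO charges and the bond orders are of Wiberg's kind, in the IAO basis, at B3LYP-D3(BJ)/def2-SVP on the data set's geometries. The calculation gives a C4-C5 bond order of 0.40 at the transition state and a C4-C9 bond order of 0.41. The two bonds of the carbon frame show a C9-C1 bond order of 1.31 and a C1-C5 bond order of 1.25. On the share of the change: C4-C5 has made 43% of its change in bond order, and C4-C9 has made 54% of its change in bond order. Does the migrating carbon carry positive charge? The calculation finds C4 with a charge of 0.40 e, beside C5 with a charge of -0.11 e.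

Now the question of height, and with it a convention: what follows is electronic energy at B3LYP-D3/TZVP in the gas phase wherever nothing else is named, with each barrier counted from the reactant as the data set optimised it on its own. Bond orders and charges are ours, at B3LYP-D3(BJ)/def2-SVP on the geometries of the RGD1 data set; the energies are that set's own, at B3LYP-D3/TZVP; the set assigned the saddle point to this reaction with a trained classifier, and it reports no path followed from it at a DFT level. For the forward direction the calculation gives a barrier in electronic energy at B3LYP-D3/TZVP in the gas phase (above the reactant as the data set optimised it on its own) that comes to 71.2 kcal/mol. How do the two sides stand to each other? The calculation gives a 4.3 kcal/mol reaction energy in electronic energy at B3LYP-D3/TZVP in the gas phase (between the molecules of the two sides, each as the data set optimised it on its own). The way back has a reverse barrier of 66.9 kcal/mol in electronic energy at B3LYP-D3/TZVP in the gas phase (above the product as the data set optimised it on its own).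

That leaves the verdicts, item by item. On the forming bond: the blind forecast of 2.05 Å for C4-C5 at the transition state came out exactly right, which counts as a hit. On the breaking bond: the forecast of 2.00 Å for C4-C9 came out 0.03 Å too long, which counts as a hit. On the character of the saddle point: the blind forecast that the transition state would be late does not hold: this is a central transition state. On the barrier: the blind forecast of 47.0 kcal/mol for the barrier in electronic energy at B3LYP-D3/TZVP in the gas phase (above the reactant as the data set optimised it on its own) came out 24.2 kcal/mol too low.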